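The step under study is `C[c:10]1[n:3][n:8][cH:1][n:9][n:6]1.C[C:4]#[C:7]Br>>C[C@:10]12[N:3]=[N:8][C@H:1]([N:9]=[N:6]1)[C:4](C)=[C:7]2Br`. The ring of `C[c:10]1[n:3][n:8][cH:1][n:9][n:6]1` has six atoms, four of them nitrogen and two of them carbon, and the two carbons stand opposite each other. A methyl group sits on C10 and a hydrogen on C1. C10 has N3 and N6 as ring neighbours; C1 has N8 and N9. In `C[C:4]#[C:7]Br` a methyl group sits on C4 and a bromine on C7, and the two carbons share the triple bond C7-C4. The step drawn here, read from left to right, is a Diels-Alder reaction of an azine with an alkyne. Two bonds form as drawn. C10-C7 links the ring carbon bearing the methyl group to the alkyne carbon bearing bromine, and C1-C4 links the ring carbon bearing hydrogen to the alkyne carbon bearing the other methyl group. In the drawn product, C10 and C1 are joined through N3 and N8, through N6 and N9, and through C7 and C4. C10-N3, C10-N6, N8-C1 and N9-C1 are drawn as single bonds there, N3-N8 and N6-N9 as double bonds, and C7-C4 as a double bond that still carries the bromine on C7 and the methyl group on C4. C10 keeps its methyl group and C1 its hydrogen.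

The path is now followed from the reactant end, with the distances C10-C7 and C1-C4 in view. For the energies, here the level is B3LYP-D3(BJ)/def2-SVP in the gas phase, energies are told in electronic energy and a barrier is measured from the complex of the two partners, save where something else is named. For the bonds, the charges are IAO charges and the bond orders are of Wiberg's kind, in the IAO basis. The path runs in one stage. Where on that path does the transition state lie? The transition state lies at 39% of the stretch of the path in which the bonds change. Which energy and which distances belong to it, for C10-C7 and C1-C4? The point at 39% of the stretch of the path in which the bonds change has an electronic energy at B3LYP-D3(BJ)/def2-SVP in the gas phase of 23.5 kcal/mol above the complex of the two partners, with 2.31 Å for C10-C7 (bond order 0.27), 2.18 Å for C1-C4 (0.31). How high is the climb to this saddle point? The calculation gives a barrier of 23.5 kcal/mol above the complex of the two partners, in electronic energy at B3LYP-D3(BJ)/def2-SVP in the gas phase and a barrier of 25.7 kcal/mol above the complex of the two partners, in electronic energy at ωB97M-V/def2-TZVP//B3LYP-D3(BJ)/def2-SVP in the gas phase. How far has the pair of forming bonds come at the transition state? Early or late is judged here by the bond orders: on average the two forming bonds have come 28% of their way at the transition state (early under 40%, late over 60%), which makes it early; the place on the way, in per cent of the stretch, is a second measure. What energy and what distances does the path show for C10-C7 and C1-C4 near the close of the stretch? The point at 96% of the stretch of the path in which the bonds change has an electronic energy at B3LYP-D3(BJ)/def2-SVP in the gas phase of 23.0 kcal/mol below the complex of the two partners, with 1.63 Å for C10-C7 (bond order 0.93), 1.56 Å for C1-C4 (0.95). The path goes on beyond the point at 96% of that stretch: the energy there is still 12.8 kcal/mol above the minimum at the product end of the path. The step has a -35.8 kcal/mol reaction energy between the minima at the two ends of the path, in electronic energy at B3LYP-D3(BJ)/def2-SVP in the gas phase.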